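`C[Si](C)(C)C[C:8]#[N+:1][N-:2]/[CH:9]=[N:4]/C`

A trimethylsilylmethyl group sits on C8 and a methyl group on N4 in the step `C[Si](C)(C)C[C:8]#[N+:1][N-:2]/[CH:9]=[N:4]/C>>C[Si](C)(C)C[c:8]1[n:4](C)[cH:9][n:2][n:1]1`, and C9, between N2 and N4, carries one hydrogen. In the open chain, C8 is triply bonded to N1, N1 is joined to N2, and C9 is double-bonded to N4, with a formal plus charge on N1 and a formal minus charge on N2. The two atoms that join are C8 and N4. C8-N4 forms and closes the ring. In a Kekulé drawing of the product, C8-N1 drops from a triple to a double bond, N2-C9 rises to a double bond and C9-N4 drops to a single bond. The product holds a five-membered ring, with the methyl group on a ring nitrogen and the trimethylsilylmethyl group on the neighbouring ring carbon. The step drawn here, read from left to right, is a ring closure of an N-imidoyl nitrile imine to a 4H-1,2,4-triazole.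

The saddle point and the minima on both sides were optimised at B3LYP-D3(BJ)/def2-SVP, and each further level discussed here is a single point on those structures. Two questions are open. How high is the barrier to this closure, and what reaction energy belongs to it? And how far does each figure differ from one level to another?

For what comes now, what follows is electronic energy at B3LYP-D3(BJ)/def2-SVP in the gas phase, with each barrier counted from the reactant at its lowest located minimum, wherever nothing else is named. The geometry's own level has a barrier of 9.6 kcal/mol at B3LYP-D3(BJ)/def2-SVP in the gas phase, in electronic energy, above the reactant at its lowest located minimum. For the whole step, the calculation has a reaction energy of -49.4 kcal/mol at B3LYP-D3(BJ)/def2-SVP in the gas phase, in electronic energy, between the reactant and the product, each at its lowest located minimum.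

The basis set is the first thing to change, with the functional kept. This single point has a barrier of 7.6 kcal/mol at B3LYP-D3(BJ)/def2-TZVP//B3LYP-D3(BJ)/def2-SVP in the gas phase, in electronic energy, above the reactant at its lowest located minimum. The same structures carry a reaction energy of -48.1 kcal/mol at B3LYP-D3(BJ)/def2-TZVP//B3LYP-D3(BJ)/def2-SVP in the gas phase, in electronic energy, between the reactant and the product, each at its lowest located minimum. With B3LYP-D3(BJ)/def2-SVP as the reference, B3LYP-D3(BJ)/def2-TZVP//B3LYP-D3(BJ)/def2-SVP gives a barrier, counted from the reactant at its lowest located minimum, that is 2.0 kcal/mol lower, in electronic energy in the gas phase.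

Now the basis set stays as it was at the start and the functional changes. The computed values are a barrier of 9.5 kcal/mol at ωB97X-D/def2-SVP//B3LYP-D3(BJ)/def2-SVP in the gas phase, in electronic energy, above the reactant at its lowest located minimum and a reaction energy of -56.9 kcal/mol at ωB97X-D/def2-SVP//B3LYP-D3(BJ)/def2-SVP in the gas phase, in electronic energy, between the reactant and the product, each at its lowest located minimum. With B3LYP-D3(BJ)/def2-SVP as the reference, ωB97X-D/def2-SVP//B3LYP-D3(BJ)/def2-SVP moves the barrier, counted from the reactant at its lowest located minimum, by no more than 0.1 kcal/mol, in electronic energy in the gas phase: the two values count as about the same.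

Two remaining levels differ from the reference in both functional and basis set. One of them has a barrier of 9.3 kcal/mol at M06-2X/6-31G(d)//B3LYP-D3(BJ)/def2-SVP in the gas phase, in electronic energy, above the reactant at its lowest located minimum, and for the step it has a reaction energy of -56.3 kcal/mol at M06-2X/6-31G(d)//B3LYP-D3(BJ)/def2-SVP in the gas phase, in electronic energy, between the reactant and the product, each at its lowest located minimum. With B3LYP-D3(BJ)/def2-SVP as the reference, M06-2X/6-31G(d)//B3LYP-D3(BJ)/def2-SVP moves the barrier, counted from the reactant at its lowest located minimum, by no more than 0.3 kcal/mol, in electronic energy in the gas phase: the two values count as about the same. The other has a barrier of 6.8 kcal/mol at ωB97M-V/def2-TZVP//B3LYP-D3(BJ)/def2-SVP in the gas phase, in electronic energy, above the reactant at its lowest located minimum, and for the step it has a reaction energy of -57.2 kcal/mol at ωB97M-V/def2-TZVP//B3LYP-D3(BJ)/def2-SVP in the gas phase, in electronic energy, between the reactant and the product, each at its lowest located minimum. With B3LYP-D3(BJ)/def2-SVP as the reference, ωB97M-V/def2-TZVP//B3LYP-D3(BJ)/def2-SVP gives a barrier, counted from the reactant at its lowest located minimum, that is 2.8 kcal/mol lower, in electronic energy in the gas phase.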